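The bonds that have to be made and broken are read from the labelled reaction: `COC(=O)[c:5]1c(=O)o[cH:9][cH:3][cH:7]1.c1cc([CH:4]=[CH2:6])cs1>>COC(=O)[C@:5]12C(=O)O[C@H:9]([CH:3]=[CH:7]1)[C@@H:4](c1ccsc1)[CH2:6]2`. As drawn, from left to right, this step is a Diels-Alder reaction of a 2-pyrone with an alkene. Two new carbon-carbon bonds form, C5-C6 and C9-C4, and no bond breaks outright; the remaining changes are changes of bond order. The lactone `COC(=O)[c:5]1[cH:7][cH:3][cH:9]oc1=O` has a six-membered ring, which runs from C5 through the lactone carbonyl carbon and the ring oxygen to C9, then through C3 and C7 back to C5. As drawn, this ring holds two carbon-carbon double bonds, C5-C7 and C3-C9, linked through the single bond C7-C3. C5 carries the methyl ester group, is bonded to the lactone carbonyl carbon and bears no hydrogen. C9 carries one hydrogen and is bonded to the ring oxygen. C3 and C7 each carry one hydrogen. The alkene `[CH2:6]=[CH:4]c1ccsc1` is a thiophene ring with a vinyl group on a ring carbon one atom removed from sulfur. C4 is the vinyl carbon attached to the thiophene ring and carries one hydrogen; C6 is the terminal methylene end. C5-C7 drops to a single bond, C3-C9 drops to a single bond and C6-C4 drops to a single bond, while C7-C3 rises to a double bond. The product `COC(=O)[C@@:5]12[CH:7]=[CH:3][C@@H:9](OC1=O)[C@@H:4](c1ccsc1)[CH2:6]2` is a bicyclic lactone. New in it is a six-membered carbocycle of C5, C6, C4, C9, C3 and C7, with the lactone carbonyl carbon and ring oxygen bridging C5 and C9. C5 is now a quaternary carbon bearing the ester group, and C4 bears the thiophene ring and one hydrogen. The geometries come from B3LYP-D3(BJ)/def2-SVP; the barriers, electronic energies in the gas phase, count from the separated molecules. Between M06-2X/def2-TZVP and ωB97M-V/def2-TZVP this step's barrier moves by -0.2 kcal/mol: from 19.0 kcal/mol to 18.8 kcal/mol. Its class, 36 steps computed alike, has a median of 0.0 kcal/mol for that change, with eight of ten from -0.4 kcal/mol to +0.5 kcal/mol: this step lies inside that span. Between M06-2X/def2-TZVP and ωB97M-V/def2-TZVP the class's median move is small, 0.0 kcal/mol: on a next step of this class computed alike it is the allowance that counts: 0.5 kcal/mol around the barrier at M06-2X/def2-TZVP with the median added, as in eight of ten or more of these steps. For this step the sum is 19.0 kcal/mol and the barrier at ωB97M-V/def2-TZVP 18.8 kcal/mol: 0.2 kcal/mol apart, within the allowance; with nothing added the two barriers lie 0.2 kcal/mol apart; this step is one of the 36 steps counted.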